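In `[N-:9]=[N+:5]=[O:4].CCOC(=O)[C:6]1=[CH:3]CCCC1>>CCOC(=O)[C@@:6]12CCCC[C@@H:3]1[N:9]=[N:5][O:4]2`, C6 of the alkene bears an ethyl ester group and C3, its partner in the double bond, bears one hydrogen; both atoms are members of a six-membered carbon ring whose other four atoms are methylene groups. As drawn, from left to right, this step is a 1,3-dipolar cycloaddition of nitrous oxide to an alkene. The left side holds two molecules: nitrous oxide, an open chain of three atoms with N5 between the terminal atoms N9 and O4, N5 carrying a formal positive charge and N9 a formal negative one; and the ethyl ester of a cyclohexenecarboxylic acid. The right side holds one neutral molecule, a bicycle in which the carbon ring shares the C6-C3 bond with a five-membered ring of C6, C3, N9, N5 and O4. Two bonds form: O4-C6 and N9-C3. O4-N5 drops to a single bond, and C6-C3 drops to a single bond. As drawn, no pair of atoms loses its bond outright, and the formal charges on N5 and N9 are gone. C6 now has O4 beside the ester group, and C3 has N9 beside its hydrogen. Each of C6 and C3 is a stereocentre in the drawn product.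

Electronic energies in the gas phase are used throughout; each reaction energy is taken between the separate, relaxed molecules of the two sides; one set of geometries, optimised at B3LYP-D3(BJ)/def2-SVP, serves both levels. From B3LYP-D3(BJ)/def2-SVP to B3LYP-D3(BJ)/def2-TZVP this step's reaction energy goes from -2.6 kcal/mol to 1.7 kcal/mol: the reaction energy shifts by +4.3 kcal/mol; the reaction energy's sign turns between the two levels. For this class (284 counted steps), the median shift is +4.0 kcal/mol, with eight of ten between +3.4 kcal/mol and +4.7 kcal/mol; this step is among those counted and lies inside that span. As to a further step of the class, add 4.0 kcal/mol to the value at B3LYP-D3(BJ)/def2-SVP, and the result estimates that step's reaction energy at B3LYP-D3(BJ)/def2-TZVP; 0.7 kcal/mol is the margin (how far that span reaches from its median); what the margin covers is the shift's spread among the counted steps, not the error of either level. Worked on this step, -2.6 kcal/mol plus 4.0 kcal/mol makes 1.4 kcal/mol, where B3LYP-D3(BJ)/def2-TZVP gives 1.7 kcal/mol, 0.3 kcal/mol away, inside the margin; taken over unchanged, the value at B3LYP-D3(BJ)/def2-SVP would lie 4.3 kcal/mol from the one at B3LYP-D3(BJ)/def2-TZVP. On the same geometries the more reliable ωB97M-V/def2-TZVP gives this step a reaction energy of -7.9 kcal/mol. In electronic energy the step is therefore downhill, not uphill.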